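In `CO[C:4]1=[CH:5][C@@:9]2(C(F)(F)F)[C:2](=O)[O:8][C@@H:3]1[CH:11]=[CH:1]2>>O=[C:2]=[O:8].CO[c:4]1[cH:3][cH:11][cH:1][c:9](C(F)(F)F)[cH:5]1` the reacting atoms carry these groups: C9 bears a trifluoromethyl group, C2 a carbonyl oxygen and C3 one hydrogen, and C4, the neighbour of C3 in the ring, bears a methoxy group. As drawn, from left to right, this step is a retro-Diels-Alder loss of carbon dioxide from the bicyclic adduct of a 2-pyrone and an alkyne. The reactant is a bicyclic lactone whose two bridgeheads are C9 and C3. Three two-atom bridges join them: C5 and C4, C1 and C11, and C2 and O8. C5-C4 and C1-C11 are the two carbon-carbon double bonds of the drawing, with C5 and C1 attached to C9, and C4 and C11 attached to C3. Each of C5, C1 and C11 carries one hydrogen. Two bonds break: C9-C2 and C3-O8. C2 and O8 leave as carbon dioxide, in which O8-C2 rises to a double bond. The other product is a benzene ring made of C3, C4, C5, C9, C1 and C11, with C5 standing between the methoxy-bearing C4 and the trifluoromethyl-bearing C9. Within that ring C9-C1, C9-C5, C11-C3 and C3-C4, all single bonds in the reactant, gain double-bond character, and C5-C4 and C1-C11 stand as ring bonds of the benzene ring. One level serves throughout, B3LYP-D3(BJ)/def2-SVP, and the energies are electronic; the structures are the gas-phase ones throughout, and a solvent model is laid on them in single-point calculations; each barrier stands above the reactant at its lowest located minimum. In the gas phase this step's barrier is 16.6 kcal/mol; in a conductor-like polarizable continuum model of acetonitrile it is 15.4 kcal/mol: a change of -1.2 kcal/mol. With 367 steps of this class counted, this change of medium moves the barrier by -1.0 kcal/mol in the median; -1.8 kcal/mol to -0.2 kcal/mol covers eight of ten steps; this step, itself counted, lies within that span. If a further step of this class is in question, take 1.0 kcal/mol off the value in the gas phase, and the result estimates that step's barrier in the conductor-like model of acetonitrile; the margin on that is 0.8 kcal/mol (so far does the span reach from its median); such a margin leaves the continuum model's own error aside; more than half of the median shift is margin here (0.8 kcal/mol of 1.0 kcal/mol): the direction carries to a further step, the size much less so. Worked through for this step, 16.6 kcal/mol less 1.0 kcal/mol equals 15.6 kcal/mol, and the calculation in the conductor-like model of acetonitrile has 15.4 kcal/mol, so that 0.2 kcal/mol lies between the two, inside the margin; with nothing taken off the gap would be 1.2 kcal/mol.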